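What the forecaster could see was the reaction as drawn, `CNC(=O)[C:5](/[CH:6]=[CH:8]\[CH:2]=[CH2:1])=[O:3]>>CNC(=O)[C:5]1=[CH:6][CH:8]=[CH:2][CH2:1][O:3]1`, along with the bonds that change, the level and the medium; what it could not see was any number of the calculation. The open chain can be read from the amide end. The amide carbonyl carbon is attached to C5, C5 bears the ketone oxygen O3, and C5 is linked through C6, C8 and C2 to the terminal methylene carbon C1. The one new bond is C1-O3. It joins the two ends of the chain, so a six-membered ring closes, built from O3, C5, C6, C8, C2 and C1. In the drawn product C5-O3 drops to a single bond, C8-C6 drops to a single bond and C1-C2 drops to a single bond, while C6-C5 rises to a double bond and C2-C8 rises to a double bond. The amide group stays on C5.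

The step drawn here, read from left to right, is a 6 pi electrocyclic ring closure.

The forecaster reasoned that rotation about single bonds alone would bring the chain into the reactive shape. It mistakenly took the carbon-oxygen pi bond to be weak, though a ketone's pi bond is stronger than an alkene's, and so argued that the bond would give up its pi character readily. It thought that the carbonyl oxygen would be an excellent nucleophilic terminus. The amide carbonyl on C5 was thought to polarize the ketone carbonyl and to ease the reorganization of the oxygen lone pair and the pi system. The forecaster assumed that a barrier counted from the reactant minimum would also include the cost of reaching the reactive shape. From these points it inferred a value for the barrier. The forecaster pictured the forming C1-O3 bond at the transition state as well short of a full bond and as far from the extended reactant. It concluded that the transition state would be central.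

The energies need a convention: energies are given in electronic energy at ωB97M-V/def2-TZVP//B3LYP-D3(BJ)/def2-SVP in the gas phase, unless something else is named, and a barrier is counted from the minimum at the reactant end of the path. The saddle point between the open chain and the ring carries a single imaginary frequency of 466i cm-1, and the path has a single stage. The climb to that saddle point comes out as a barrier in electronic energy above the minimum at the reactant end of the path at ωB97M-V/def2-TZVP//B3LYP-D3(BJ)/def2-SVP in the gas phase that comes to 16.8 kcal/mol. The blind forecast of 23.0 kcal/mol for the barrier in electronic energy above the minimum at the reactant end of the path at ωB97M-V/def2-TZVP//B3LYP-D3(BJ)/def2-SVP in the gas phase was 6.2 kcal/mol too high. The closed ring, `CNC(=O)C1=CC=CCO1`, stands at the end of the path, with a -7.9 kcal/mol reaction energy in electronic energy between the minima at the two ends of the path at ωB97M-V/def2-TZVP//B3LYP-D3(BJ)/def2-SVP in the gas phase.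

The new ring bond ends up with C1-O3 at 1.43 Å at the product end of the path. The optimised saddle structure has C1-O3 at 1.96 Å at the transition state. The forecast of 2.10 Å for C1-O3 was 0.14 Å too long, which counts as a hit.

Charges and bond orders come next: the bond orders are of Wiberg's kind, in the IAO basis and the charges are IAO charges, at B3LYP-D3(BJ)/def2-SVP. The closing carbon starts with a charge of -0.23 e on C1 at the reactant end of the path and reaches a charge of -0.10 e on C1 at the transition state. The closing oxygen starts with a charge of -0.42 e on O3 at the reactant end of the path and reaches a charge of -0.39 e on O3 at the transition state. The new bond at the saddle point shows a C1-O3 bond order of 0.40, and C1-O3 has covered 39% of the way to its product bond order. Along the carbon chain the calculation has a C2-C8 bond order of 1.44, a C6-C5 bond order of 1.33 and a C8-C6 bond order of 1.39. The two remaining bonds stand at a C1-C2 bond order of 1.41 and a C5-O3 bond order of 1.47. The blind forecast that the transition state would be central does not hold: this is an early transition state.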